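The oxazol-2-yl member is drawn as `c1coc([C:2](=[O:8])[SiH3:1])n1>>c1coc([C:2][O:8][SiH3:1])n1`, and the 3-nitrophenyl member as `O=[N+]([O-])c1cccc([C:2](=[O:8])[SiH3:1])c1>>O=[N+]([O-])c1cccc([C:2][O:8][SiH3:1])c1`. The pair shown is made of two reactions of a single class: each time, from left to right as drawn, a 1,2-shift of silicon from carbon to oxygen in an acylsilane.

Both members share one working core: the silicon Si1, the carbon C2 and the oxygen O8. On the left-hand side of each stands an acylsilane, in which C2 carries Si1, the double-bonded O8 and a ring. On the right-hand side stands an isomer of it: Si1 is bonded to O8, and C2 has two bonds left, one to O8 and one to the ring. In both members the new bond is Si1-O8, and Si1-C2 is lost. C2-O8 drops to a single bond.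

The one thing changed from one member to the other is the ring group. The oxazol-2-yl group is a five-membered ring of three carbons, one nitrogen and one oxygen. Its attachment carbon lies between the ring nitrogen and the ring oxygen, and on both sides of the reaction that carbon is bonded directly to C2. The 3-nitrophenyl group is a six-membered carbon ring, and one of its ring carbons is likewise bonded directly to C2 on both sides. Each group therefore stands on an atom whose bonds change. The nitro group lies further off, with one ring carbon between its own ring carbon and the attachment carbon.

Neither the kind of energy nor the medium changes: each number is an electronic reaction energy in the gas phase; the structures of reactants and products were optimised once, at B3LYP-D3(BJ)/def2-SVP, and both levels use them; a reaction energy is, for both members, the difference between the reactant and the product, each at its lowest located minimum, left-hand side subtracted from right-hand side; which member has the lower, that is the more negative, reaction energy is said only for differences above 1.0 kcal/mol. At B3LYP/def2-SVP, 33.3 kcal/mol is computed as the reaction energy of the oxazol-2-yl member, 31.3 kcal/mol as that of the 3-nitrophenyl member; the 3-nitrophenyl member's reaction energy is the lower of the two, by 2.0 kcal/mol. The reaction energies at B3LYP-D3(BJ)/def2-SVP are 34.6 kcal/mol (the oxazol-2-yl member) and 33.1 kcal/mol (the 3-nitrophenyl member): the 3-nitrophenyl member is lower in reaction energy by 1.5 kcal/mol. Subtracting the oxazol-2-yl member's reaction energy from the 3-nitrophenyl member's gives the energy of a formal exchange: the 3-nitrophenyl member's reaction forwards, the oxazol-2-yl member's backwards. The step from B3LYP/def2-SVP to B3LYP-D3(BJ)/def2-SVP changes the reaction energy of the oxazol-2-yl member by +1.3 kcal/mol and that of the 3-nitrophenyl member by +1.8 kcal/mol; with its sign, the difference is -2.0 kcal/mol before and -1.5 kcal/mol after the change, 0.5 kcal/mol apart. From 80 reactions of this class 98 pairs were formed and counted: the median shift of a reaction energy is 2.1 kcal/mol in size, the median change of a difference 0.3 kcal/mol; eight in ten differences change by 0.5 kcal/mol or less; a lower member is named at B3LYP/def2-SVP in 48 pairs; at B3LYP-D3(BJ)/def2-SVP that member stays lower in 45, gives way in none, and the call is too close in 3; this pair was itself counted for the class. For one more pair from the class, carry the difference at B3LYP/def2-SVP over unchanged; eight times out of ten the difference at B3LYP-D3(BJ)/def2-SVP lies within 0.5 kcal/mol of that; of the 48 ranked pairs the ranking survives in 45; for a single reaction energy the median shift is 2.1 kcal/mol: at least twice a difference's 0.3 kcal/mol; the accuracy of either level is not what these counts test. This pair: a change of 0.5 kcal/mol in the difference, within the 0.5 kcal/mol that covers eight pairs in ten; the 3-nitrophenyl member stays the lower member, at B3LYP/def2-SVP and at B3LYP-D3(BJ)/def2-SVP.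

How often such an estimate holds was counted on some computed cases of the class; for further cases it may hold less often.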